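Student: Which bonds change in this step, and where does the shift of its barrier stand among steps of its kind?

Tutor: Let us read the drawing, beginning with what sits on the reacting atoms: `CCC[C:9](=[C:6]=[O:1])[C:10](C)=[O:5].CO[C:8]#[CH:4]>>CCC[c:9]1[c:6](=[O:1])[cH:4][c:8](OC)[o:5][c:10]1C`. As drawn, from left to right, this step is a [4+2] cycloaddition of an alpha-oxoketene with an alkyne to a 4H-pyran-4-one. In `CCC[C:9](=[C:6]=[O:1])[C:10](C)=[O:5]`, C9 carries a propyl group and is double-bonded to C6, the ketene carbon, which ends in O1. C9 also carries C10, the carbonyl carbon of an acetyl group, with a methyl group on it and O5 as its oxygen. In `[CH:4]#[C:8]OC`, C8 and C4 are joined by a triple bond; C8 carries a methoxy group through its oxygen, and C4 carries a hydrogen. The new bonds are O5-C8 and C6-C4. C10-C9 rises to a double bond. O5-C10 drops to a single bond, C9-C6 drops to a single bond, and C8-C4 drops to a double bond. The product `CCC[c:9]1[c:10](C)[o:5][c:8](OC)[cH:4][c:6]1=[O:1]` contains a six-membered ring of O5, C8, C4, C6, C9 and C10. Barriers are told in electronic energy, at B3LYP-D3(BJ)/def2-SVP; the structures are the gas-phase ones throughout, and a solvent model is laid on them in single-point calculations; as its zero a barrier has the separated molecules. For this step the calculation gives a barrier of 7.2 kcal/mol in the gas phase and of 9.8 kcal/mol in a conductor-like polarizable continuum model of acetonitrile, a shift of +2.6 kcal/mol with the change of medium. Among the steps counted for the class, 277 in all, eight of ten shifts lie from +1.4 kcal/mol to +3.3 kcal/mol, around a median of +2.6 kcal/mol; this step belongs to those counted and lies within that span. With a further step of the class in view, the estimate of the barrier in the conductor-like model of acetonitrile is the value in the gas phase plus 2.6 kcal/mol; the margin on that is 1.2 kcal/mol, the farthest that the span runs from its median; what the margin covers is the shift's spread among the counted steps, not a model's error. Put to this step, the rule gives 7.2 kcal/mol plus 2.6 kcal/mol, or 9.8 kcal/mol: to the tenth the barrier computed in the conductor-like model of acetonitrile; without the 2.6 kcal/mol of the rule the gap is 2.6 kcal/mol.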